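I start from the drawing: `C[N+:5](=[CH2:9])[N-:3]C(=O)C(F)(F)F.C[Se][CH:1]=[CH2:6]>>C[Se][C@H:1]1[N:3](C(=O)C(F)(F)F)[N:5](C)[CH2:9][CH2:6]1`. N5 carries a methyl group and a formal positive charge, and it is double-bonded to the methylene end C9. N3 stands next to it, with a formal negative charge, and it carries the trifluoroacetyl group. On the other molecule, C1 carries the methylseleno group, and C6 is the methylene end of the double bond.

Now I pair the ends. C9-C6 is a new bond, and N3-C1 is a new bond. C9-N5 drops to a single bond. C6-C1 drops to a single bond. The product is a five-membered ring with its two nitrogens adjacent. The methylseleno group stays on its carbon, and the trifluoroacetyl group stays on its nitrogen.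

The step drawn here, read from left to right, is a 1,3-dipolar cycloaddition of an azomethine imine to an alkene.

I now have to pin down what "the barrier" means for this one saddle point. Several correct numbers can carry that name. What height do I quote? How far does it move when the geometries stay put and the level changes? What happens to it in a continuum medium? Where does the step end? I fix my convention and take these questions in turn.

The level is ωB97M-V/def2-TZVP//B3LYP-D3(BJ)/def2-SVP in the gas phase, the energies are given in electronic energy and a barrier is counted from the separated molecules, unless something else is named. The step then has a barrier of 11.3 kcal/mol above the separated molecules, in electronic energy at ωB97M-V/def2-TZVP//B3LYP-D3(BJ)/def2-SVP in the gas phase. That is my reference height.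

Next I keep the same structures and change the level. With the saddle point and the minima on both sides kept as optimised at B3LYP-D3(BJ)/def2-SVP, the barrier in electronic energy above the separated molecules in the gas phase comes to 3.6 kcal/mol at B3LYP-D3(BJ)/def2-SVP, 11.7 kcal/mol at B3LYP/6-31G(d), 2.7 kcal/mol at B3LYP-D3(BJ)/6-31G(d) and 11.3 kcal/mol at ωB97M-V/def2-TZVP. I compare against the level that produced the geometries. Going from B3LYP-D3(BJ)/def2-SVP to B3LYP/6-31G(d)//B3LYP-D3(BJ)/def2-SVP, in electronic energy in the gas phase, raises the barrier, counted from the separated molecules, by 8.1 kcal/mol. I make the second comparison against the same base. Going from B3LYP-D3(BJ)/def2-SVP to B3LYP-D3(BJ)/6-31G(d)//B3LYP-D3(BJ)/def2-SVP, in electronic energy in the gas phase, moves the barrier, counted from the separated molecules, by 0.9 kcal/mol: the two values count as about the same.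

Solvent comes last. I go through one solvent in two continuum models, then the other solvent in the same two. I take the first solvent now. The barrier, counted from the separated molecules, rises by 1.1 kcal/mol on the way from the gas phase into a conductor-like polarizable continuum model of acetonitrile, at B3LYP-D3(BJ)/def2-SVP, in electronic energy. Its second model comes next. The barrier, counted from the separated molecules, moves by 0.1 kcal/mol on the way from the gas phase into the SMD (solvation model based on density) continuum model of acetonitrile, at B3LYP-D3(BJ)/def2-SVP, in electronic energy: the two values count as about the same. Now I turn to the other solvent. The barrier, counted from the separated molecules, moves by 0.8 kcal/mol on the way from the gas phase into a conductor-like polarizable continuum model of toluene, at B3LYP-D3(BJ)/def2-SVP, in electronic energy: the two values count as about the same. Its second model closes this round. The barrier, counted from the separated molecules, moves by 0.1 kcal/mol on the way from the gas phase into the SMD (solvation model based on density) continuum model of toluene, at B3LYP-D3(BJ)/def2-SVP, in electronic energy: the two values count as about the same.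

That leaves the last question, the end of the step. The step has a reaction energy that comes to -35.1 kcal/mol between the minima at the two ends of the path, in electronic energy at B3LYP-D3(BJ)/def2-SVP in the gas phase. It also has a reaction energy that comes to -38.0 kcal/mol between the minima at the two ends of the path, in electronic energy at ωB97M-V/def2-TZVP//B3LYP-D3(BJ)/def2-SVP in the gas phase.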